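`C[C:9](C#N)=[N+:2]=[N-:8].CN(c1ccccc1)[C:6]#[N:7]`

The diazo carbon C9 carries a methyl group and a cyano group and is double-bonded to N2, which bears a formal positive charge and is joined to the terminal N8 with its formal negative charge. In the other molecule, the carbon C6 of the reacting cyano group carries a nitrogen that bears a methyl group and a phenyl group, and its triple bond runs to N7. The reaction as drawn is `C[C:9](C#N)=[N+:2]=[N-:8].CN(c1ccccc1)[C:6]#[N:7]>>CN(c1ccccc1)[C:6]1=[N:7][N:8]=[N:2][C@:9]1(C)C#N`. As drawn, from left to right, this step is a 1,3-dipolar cycloaddition of a diazo compound to a cyano group. C9-C6 and N8-N7 are the two new bonds, and C9-N2 drops to a single bond. The triple bond C6-N7 is drawn double in the product. The product holds a ring of five atoms, C9, N2, N8, N7 and C6, and C9 keeps its methyl group and its cyano group.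

How high is the barrier of this step, from which starting point is it counted, and what does the number read from one level to another? Throughout, unless something else is named, an energy here is an electronic energy at ωB97M-V/def2-TZVP on geometries from B3LYP-D3(BJ)/def2-SVP in the gas phase and a barrier is counted from the separated molecules. For this saddle point the calculation finds a barrier that comes to 26.3 kcal/mol above the separated molecules, in electronic energy at ωB97M-V/def2-TZVP//B3LYP-D3(BJ)/def2-SVP in the gas phase. The minimum at the reactant end of the path is the complex of the two partners, and it offers a second starting point. The same saddle point carries a barrier that comes to 35.2 kcal/mol above the complex of the two partners, in electronic energy at ωB97M-V/def2-TZVP//B3LYP-D3(BJ)/def2-SVP in the gas phase. How far apart do the two starting points lie at the level of the geometries? Counted from the complex of the two partners the barrier in electronic energy at B3LYP-D3(BJ)/def2-SVP in the gas phase is 10.7 kcal/mol higher than counted from the separated molecules. The depth of the complex is no sharp number here: in a double-zeta basis close partners borrow each other's basis functions, and that lowers both the complex and the transition state by a few kcal/mol against the separated molecules. What do other levels give for the barrier on unchanged structures? Level after level on the same structures (the saddle point and the minima on both sides, from B3LYP-D3(BJ)/def2-SVP), the barrier in electronic energy above the separated molecules in the gas phase reads 23.2 kcal/mol at B3LYP-D3(BJ)/def2-SVP, 31.4 kcal/mol at B3LYP/6-31G(d), 26.6 kcal/mol at ωB97X-D/6-311+G(d,p), 26.2 kcal/mol at ωB97X-D/def2-SVP and 26.3 kcal/mol at ωB97M-V/def2-TZVP. Each of these numbers can also be set beside the value from the level of the geometries. Set against B3LYP-D3(BJ)/def2-SVP, B3LYP/6-31G(d)//B3LYP-D3(BJ)/def2-SVP raises the barrier, counted from the separated molecules, by 8.2 kcal/mol; both barriers are in electronic energy in the gas phase. Next, set against B3LYP-D3(BJ)/def2-SVP, ωB97X-D/6-311+G(d,p)//B3LYP-D3(BJ)/def2-SVP raises the barrier, counted from the separated molecules, by 3.4 kcal/mol; both barriers are in electronic energy in the gas phase. Likewise, set against B3LYP-D3(BJ)/def2-SVP, ωB97X-D/def2-SVP//B3LYP-D3(BJ)/def2-SVP raises the barrier, counted from the separated molecules, by 3.0 kcal/mol; both barriers are in electronic energy in the gas phase. Where does the step lead once the ring has closed? The step has a reaction energy of -4.9 kcal/mol between the minima at the two ends of the path, in electronic energy at B3LYP-D3(BJ)/def2-SVP in the gas phase. The path has a reaction energy of -10.9 kcal/mol between the minima at the two ends of the path, in electronic energy at ωB97M-V/def2-TZVP//B3LYP-D3(BJ)/def2-SVP in the gas phase.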